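Start at the reactant end, open chain, every bond still as drawn: `CC(C)O/[C:6]([CH:8]=[CH2:5])=[CH:3]/[CH:4]=[C:9]=O`. Walking along the labels: C5 is the terminal methylene carbon, double-bonded to C8; C8 sits on C6; C6 carries the isopropoxy group through its oxygen and is double-bonded to C3; C3 is joined to C4; C4 is double-bonded to C9; and C9 holds the ketene oxygen by a second double bond. The two ends of this carbon chain are C5 and C9. On the other side of the arrow stands the ring: `CC(C)O[C:6]1=[CH:8][CH2:5][C:9](=O)[CH:4]=[CH:3]1`. The step drawn here, read from left to right, is a six-electron ring closure of a dienylketene to a cyclohexa-2,4-dienone.

Counting around the drawn ring gives C6, C8, C5, C9, C4, C3, six atoms, and the one new link is C9-C5. C9-C5 forms. Everything else is a change of order. C4-C3 rises to a double bond, and C6-C8 rises to a double bond. C9-C4 drops to a single bond, C3-C6 drops to a single bond, and C8-C5 drops to a single bond. In the drawn ring, C9 is a ketone carbon and C5 is a methylene carbon between C8 and C9. The isopropoxy group stays on C6 on both sides of the arrow.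

Conventions for these notes: the level is B3LYP-D3(BJ)/def2-SVP in the gas phase and the energies are given in electronic energy, unless something else is named; a barrier is counted from the minimum at the reactant end of the path. Charges are IAO charges and bond orders are Wiberg bond orders in the IAO basis.

Now along the path. Take the two chain ends C9 and C5 and the bond between them, C9-C5: 27% into the stretch of the path in which the bonds change, the electronic energy at B3LYP-D3(BJ)/def2-SVP in the gas phase stands at 7.3 kcal/mol above the minimum at the reactant end of the path; C9-C5 is 2.32 Å long (bond order 0.17). Where does the transition state lie? The transition state lies at 40% of the stretch of the path in which the bonds change. Judged by how far the bond changes have come, the transition state is early.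

How high is that transition state? The path has a barrier in electronic energy above the minimum at the reactant end of the path at B3LYP-D3(BJ)/def2-SVP in the gas phase that comes to 8.5 kcal/mol. Beside it, the calculation holds a barrier in electronic energy above the minimum at the reactant end of the path at ωB97M-V/def2-TZVP//B3LYP-D3(BJ)/def2-SVP in the gas phase that comes to 12.8 kcal/mol.

How many stages does the path have? The path runs in one stage. At what point of the stretch does C9-C5 stand midway in its change? C9-C5 is half changed at 55% of the stretch of the path in which the bonds change.

Now C9-C5 once more, at the next point to note: 99% into the stretch of the path in which the bonds change, the electronic energy at B3LYP-D3(BJ)/def2-SVP in the gas phase stands at 20.4 kcal/mol below the minimum at the reactant end of the path; C9-C5 is 1.63 Å long (bond order 0.92). At 99% of that stretch the path is not yet at its end: the energy there lies 8.6 kcal/mol above the minimum at the product end of the path. The calculation gives the step a -29.0 kcal/mol reaction energy in electronic energy between the minima at the two ends of the path at B3LYP-D3(BJ)/def2-SVP in the gas phase.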